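`CC[C:5](=[CH2:7])[CH:3]=[O:8].C[C:4]1=[CH:6]C1`

C7-C4 and O8-C6 have to be made in `CC[C:5](=[CH2:7])[CH:3]=[O:8].C[C:4]1=[CH:6]C1>>CC[C:5]1=[CH:3][O:8][C@@H:6]2C[C@:4]2(C)[CH2:7]1`; no pair of bonded atoms comes apart.

As drawn, from left to right, this step is a hetero-Diels-Alder reaction of a heterodiene with an alkene.

What are the two starting molecules? The first is an open-chain aldehyde, with O8 double-bonded to C3, C3 single-bonded to C5, and C5 double-bonded to the methylene end C7. The second is a cyclopropene: C4 and C6 share the double bond, and an unlabelled methylene carbon closes the three-membered ring.

What sits at the reacting atoms? C5 carries an ethyl group, C3 one hydrogen and C7 two hydrogens. C4 carries a methyl group and C6 one hydrogen.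

Which bonds are new, and which are gone? C7-C4 joins the methylene end to the methyl-bearing ring carbon, and O8-C6 joins the oxygen to the other ring carbon. C7-C5, C3-O8 and C4-C6 each drop to a single bond, and C5-C3 rises to a double bond.

What is the product? It is a single bicyclic molecule: a six-membered ring of C5, C3, O8, C6, C4 and C7, fused at C4-C6 to the three-membered ring. C4 is now bonded to four carbons, and C6 to O8.

One set of geometries, optimised at B3LYP-D3(BJ)/def2-SVP, serves both levels; by reaction energy is meant the difference between the separate, relaxed molecules of the two sides; electronic energies in the gas phase are used throughout. From B3LYP/def2-SVP to B3LYP-D3(BJ)/def2-SVP this step's reaction energy goes from -44.4 kcal/mol to -51.3 kcal/mol, a shift of -6.9 kcal/mol. Over 174 counted steps of this class, the median shift is -6.8 kcal/mol and eight of ten fall between -8.8 kcal/mol and -5.6 kcal/mol; not among those counted, this step lies inside that span. For a further step of this class, take 6.8 kcal/mol off the value at B3LYP/def2-SVP, and the result estimates its reaction energy at B3LYP-D3(BJ)/def2-SVP, usually to within 2.0 kcal/mol, as far as that span reaches from the median; what the margin covers is the shift's spread among the counted steps, not the error of either level. This step by the rule: -44.4 kcal/mol less 6.8 kcal/mol comes to -51.2 kcal/mol, where B3LYP-D3(BJ)/def2-SVP gives -51.3 kcal/mol; the difference, 0.1 kcal/mol, is inside the margin.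

How often such an estimate holds was counted on some computed cases of the class; for further cases it may hold less often.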